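`C[C:6](=[O:3])[CH:10]=[C:7]=[O:1].Brc1ccc([C:9]#[CH:5])cc1`

On the left of the drawing a methyl group sits on C6, the ketone carbon whose oxygen is O3, and a para-bromophenyl group sits on C9, one end of the alkyne: `C[C:6](=[O:3])[CH:10]=[C:7]=[O:1].Brc1ccc([C:9]#[CH:5])cc1>>C[c:6]1[o:3][cH:5][c:9](-c2ccc(Br)cc2)[c:7](=[O:1])[cH:10]1`. The step drawn here, read from left to right, is a [4+2] cycloaddition of an alpha-oxoketene with an alkyne to a 4H-pyran-4-one.

One reactant, `C[C:6](=[O:3])[CH:10]=[C:7]=[O:1]`, joins a ketone and a ketene through C10, which carries one hydrogen and stands between the ketone carbon C6 and the ketene carbon C7; O1 is the ketene oxygen on C7. The other reactant, `[CH:5]#[C:9]c1ccc(Br)cc1`, is a terminal alkyne: C5 carries one hydrogen, and C9 carries the aryl ring, whose bromine stands para to the alkyne. In the oxoketene the reacting ends are O3 and C7, at the two ends of the atom chain O3, C6, C10, C7; in the alkyne they are C5 and C9. The product, `C[c:6]1[cH:10][c:7](=[O:1])[c:9](-c2ccc(Br)cc2)[cH:5][o:3]1`, is one molecule that holds every atom of both reactants, and its six-membered ring runs through O3, C5, C9, C7, C10 and C6 in that order. Two bonds form, O3-C5 and C7-C9, and no atom leaves either reactant. C6-C10 rises to a double bond. O3-C6 drops to a single bond, and C10-C7 drops to a single bond. C5-C9, a triple bond in the alkyne, is a double bond in the product.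

Only the level of the energy changes: the geometries are those of B3LYP-D3(BJ)/def2-SVP; a reaction energy is the difference between the separate, relaxed molecules of the two sides; the energies are electronic, in the gas phase. At B3LYP-D3(BJ)/def2-SVP this step's reaction energy is -62.3 kcal/mol; at B3LYP-D3(BJ)/def2-TZVP it is -53.5 kcal/mol; that is a shift of +8.8 kcal/mol. Among the 277 steps counted for this class, the median shift is +7.7 kcal/mol and eight of ten fall between +7.0 kcal/mol and +8.8 kcal/mol; among those counted, this step lies at the upper end of that span. For a further step in this class, add 7.7 kcal/mol to its reaction energy at B3LYP-D3(BJ)/def2-SVP to estimate the one at B3LYP-D3(BJ)/def2-TZVP, give or take 1.1 kcal/mol (how far the span above reaches from its median); that margin is on the change of level alone. Worked on this step, -62.3 kcal/mol plus 7.7 kcal/mol makes -54.6 kcal/mol; the calculation at B3LYP-D3(BJ)/def2-TZVP has -53.5 kcal/mol; the difference, 1.1 kcal/mol, is inside the margin.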